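I start with what is drawn. The methylthio member is `COC(=O)[CH:1]=[N+:5]=[N-:4].CS[C:9]#[C:2]C>>COC(=O)[C@@H:1]1[N:5]=[N:4][C:9](SC)=[C:2]1C`. The ethyl member is `COC(=O)[CH:1]=[N+:5]=[N-:4].CC[C:9]#[C:2]C>>CC[C:9]1=[C:2](C)[C@@H:1](C(=O)OC)[N:5]=[N:4]1`. Both use the same diazo partner, `COC(=O)[CH:1]=[N+:5]=[N-:4]`, where C1 carries a hydrogen and the ester group. Both alkynes have a methyl group on C2. The one change sits on C9: a methylthio group in one member, an ethyl group in the other. C9 gains a bond, N4-C9. The varied group stands directly on a reacting atom. The other new bond is C1-C2. Two bonds form and the product has a five-membered ring.

What would sulfur do here? The forecaster reasoned that the sulfur lone pair would conjugate with the triple bond. It reasoned that this would raise the alkyne's filled orbital and concentrate density on C2. The forecaster expected positive character to build at C9 and the methylthio group to stabilize it. The forecaster expected the methylthio member to have the lower barrier, and it guessed a size for the gap.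

The level is ωB97M-V/def2-TZVP//B3LYP-D3(BJ)/def2-SVP in the gas phase, the energies are given in electronic energy and a barrier is counted from the separated molecules, unless something else is named. On the direction of the effect: the blind forecast that the methylthio member would have the lower barrier holds: the barrier in electronic energy above the separated molecules at ωB97M-V/def2-TZVP//B3LYP-D3(BJ)/def2-SVP in the gas phase for the ethyl member, 21.4 kcal/mol, is higher than that for the methylthio member, 19.0 kcal/mol. In the calculation, the barrier in electronic energy above the separated molecules at ωB97M-V/def2-TZVP//B3LYP-D3(BJ)/def2-SVP in the gas phase of the methylthio member lies 2.4 kcal/mol below that of the ethyl member. The blind forecast of 3.0 kcal/mol for the gap by which the methylthio member would lie below the other, both barriers taken in electronic energy above the separated molecules at ωB97M-V/def2-TZVP//B3LYP-D3(BJ)/def2-SVP in the gas phase, came out 0.6 kcal/mol too large, which counts as a hit.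

I move to the transition states and take the bonds one at a time. The bond orders are of Wiberg's kind, in the IAO basis and the charges are IAO charges, at B3LYP-D3(BJ)/def2-SVP. The varied group sits on C9. I take N4-C9 now. In the optimised structures, N4-C9 at the transition state of the methylthio member, 2.28 Å, is longer than that bond at the transition state of the ethyl member, 2.20 Å. Then C1-C2, at the other alkyne carbon. Here the calculation finds that C1-C2 at the transition state of the methylthio member, 2.22 Å, is shorter than that bond at the transition state of the ethyl member, 2.28 Å.

How evenly do the two bonds change in the ethyl member? At the transition state of the ethyl member, C1-C2 and N4-C9 are about equally far along. And where on the path do these structures sit? The transition state is early in both members.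

C9 carries the varied group. I check its charge now. The charge on C9 at the transition state of the methylthio member, -0.26 e, is more negative than that at the transition state of the ethyl member, -0.07 e. At the two ends of the other new bond, the two members are about the same in the charge on C1 and the charge on C2, all at the transition state.

I follow the step to its end, the closed ring. The reaction energy in electronic energy between the separate, relaxed molecules of the two sides at ωB97M-V/def2-TZVP//B3LYP-D3(BJ)/def2-SVP in the gas phase for the ethyl member, -48.5 kcal/mol, and that for the methylthio member, -48.1 kcal/mol, are about the same. The calculation adds that the barrier in electronic energy above the separated molecules at B3LYP-D3(BJ)/def2-SVP in the gas phase for the ethyl member, 17.0 kcal/mol, is higher than that for the methylthio member, 15.0 kcal/mol.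

Which distance at the transition state goes with the barrier in this pair?

In this pair the lower barrier in electronic energy above the separated molecules at ωB97M-V/def2-TZVP//B3LYP-D3(BJ)/def2-SVP in the gas phase goes with the shorter C1-C2 distance at the transition state.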